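`CCOC(=O)/[C:7](C)=[S+:9]/[O-:2].FC(F)(F)[C:8]#[CH:3]`

Two bonds have to be made here, C7-C3 and O2-C8, and the board shows them in `CCOC(=O)/[C:7](C)=[S+:9]/[O-:2].FC(F)(F)[C:8]#[CH:3]>>CCOC(=O)[C@:7]1(C)[S:9][O:2][C:8](C(F)(F)F)=[CH:3]1`. As drawn, nothing has to be broken outright, but C7-S9 drops to a single bond and C3-C8 drops to a double bond. As drawn, from left to right, this step is a 1,3-dipolar cycloaddition of a sulfine (a thiocarbonyl oxide) to an alkyne. This sulfine has two forms, and this step starts from the one with the larger group on carbon across from the oxygen; its barrier and reaction energy count from that form alone.

Let us read the two partners slowly. In `CCOC(=O)/[C:7](C)=[S+:9]/[O-:2]`, C7 carries the methyl group and the ester group and is double-bonded to S9, and S9 carries O2, with a formal positive charge on S9 and a formal negative charge on O2. In `[CH:3]#[C:8]C(F)(F)F`, C8 carries the trifluoromethyl group, C3 carries the hydrogen, and C3-C8 is the triple bond. The product `CCOC(=O)[C@@:7]1(C)[CH:3]=[C:8](C(F)(F)F)[O:2][S:9]1` is a five-membered ring. Going round it we meet C7, S9, O2, C8 and C3, and C3 is joined to C7 again. Three of these atoms come from the sulfine and two from the alkyne. In the product S9 and O2 carry no formal charge, and C7 carries four different groups. S9-O2 is drawn as a single bond on both sides.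

For the numbers we are about to use, unless the sentence names something else, read every energy as electronic energy at B3LYP-D3(BJ)/def2-SVP in the gas phase and every barrier as measured from the complex of the two partners. Likewise, charges are IAO charges and bond orders are Wiberg bond orders in the IAO basis.

The atoms to watch on the path are C7 and C3, and O2 and C8. 3% of the way along the stretch of the path in which the bonds change, the electronic energy at B3LYP-D3(BJ)/def2-SVP in the gas phase lies 10.9 kcal/mol above the complex of the two partners; C7-C3 measures 2.64 Å (bond order 0.06), O2-C8 measures 2.49 Å (0.06).

How high is the climb from the complex? The computed climb comes out as a barrier of 19.8 kcal/mol above the complex of the two partners, in electronic energy at B3LYP-D3(BJ)/def2-SVP in the gas phase. Beside it stands a barrier of 26.9 kcal/mol above the complex of the two partners, in electronic energy at ωB97M-V/def2-TZVP//B3LYP-D3(BJ)/def2-SVP in the gas phase.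

Where does the transition state lie? 40% of the stretch of the path in which the bonds change lies before the transition state.

And how far have the bond changes come there? Judged by how far the bond changes have come at the transition state, 31% on average (under 40% early, over 60% late), the transition state is early; the per cent of the stretch says where it lies on the way, which is another measure. The path runs in one stage.

Now we look at C7-C3 and O2-C8 once more. 75% of the way along the stretch of the path in which the bonds change, the electronic energy at B3LYP-D3(BJ)/def2-SVP in the gas phase lies 6.5 kcal/mol below the complex of the two partners; C7-C3 measures 1.83 Å (bond order 0.82), O2-C8 measures 1.70 Å (0.81). The path goes on beyond the point at 75% of that stretch: the energy there is still 49.4 kcal/mol above the minimum at the product end of the path. The calculation gives the step a -55.9 kcal/mol reaction energy between the minima at the two ends of the path, in electronic energy at B3LYP-D3(BJ)/def2-SVP in the gas phase. A basis as small as def2-SVP describes oxidised sulfur poorly. With the geometries unchanged, a better level, ωB97M-V/def2-TZVP, gives this step a reaction energy of -48.7 kcal/mol.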